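`CO[C:9]1=[C:7](C(C)C)[C@H:2]2CC[C@@H:3]1[C:8]2=[O:1]`

Which bonds are made and broken here, and what becomes of C2-C8 and C3-C8? Read the reaction as drawn: `CO[C:9]1=[C:7](C(C)C)[C@H:2]2CC[C@@H:3]1[C:8]2=[O:1]>>CO[C:9]1=[CH:3]CC[CH:2]=[C:7]1C(C)C.[C-:8]#[O+:1]`. The step drawn here, read from left to right, is a cheletropic loss of carbon monoxide from a cyclic ketone to a diene.

What are you looking at on the left? A bicyclic ketone, in which C8 carries O1 as its carbonyl oxygen and bridges C2 and C3. Each of these two carbons bears one hydrogen, and they are linked twice more: through a pair of methylene carbons, and through C7 and C9, which share a double bond. C7 carries an isopropyl group, C9 a methoxy group. What breaks? C2-C8 and C3-C8, the two bonds that hold C8 in place. C8 leaves with O1 as carbon monoxide, and C8-O1 rises to a triple bond. What forms? No bond between new partners. On the right you have a six-membered ring, in which C2-C7 rises to a double bond, C9-C3 rises to a double bond, and C7-C9 drops to a single bond.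

One level serves throughout, B3LYP-D3(BJ)/def2-SVP, and the energies are electronic; no structure was relaxed in a solvent model: each such model acts on the gas-phase geometries as they are; a barrier is counted from the reactant at its lowest located minimum. In the gas phase this step's barrier is 33.7 kcal/mol; in a conductor-like polarizable continuum model of toluene it is 34.9 kcal/mol: the change of medium shifts the barrier by +1.2 kcal/mol. Among the steps counted for the class, 453 in all, the median of the shifts is +1.1 kcal/mol, and +0.6 kcal/mol to +1.4 kcal/mol is the span of eight in ten; this step belongs to those counted and lies within that span. As for a further step of this class, the class's rule gives that step's barrier in the conductor-like model of toluene as the one in the gas phase plus 1.1 kcal/mol; the margin on that is 0.5 kcal/mol (so far does the span reach from its median); the margin tells how well the one medium's barrier can stand in for the other's, nothing on the continuum model's accuracy. Carried out on this step, the rule gives 33.7 kcal/mol plus 1.1 kcal/mol, that is 34.8 kcal/mol, beside 34.9 kcal/mol computed in the conductor-like model of toluene, so that 0.1 kcal/mol lies between the two, inside the margin; without the 1.1 kcal/mol of the rule the gap is 1.2 kcal/mol.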